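In `c1c(NC(=O)C(=C)Br)cc2cc([C:6]([O-:1])=O)n(C)c2c1.[Br:2][CH2:7]c1ccc(F)cc1>>c1c2cc(n(c2ccc1NC(C(Br)=C)=O)C)[C:6](=O)[O:1][CH2:7]c1ccc(F)cc1.[Br-:2]`, O1-C7 has to form and C7-Br2 has to break. The step is a substitution of halide by a carboxylate.

What sits on the reacting atoms? O1 is a carboxylate oxygen bearing the formal negative charge. It is bonded to C6, and C6 is attached to a ring carbon next to a ring nitrogen that carries a methyl group. C7 is a methylene carbon bonded to Br2 and to a benzene ring, and that ring carries fluorine para to C7. The substrate holds a second bromine, on an alkene carbon of its amide side chain. The drawn product keeps that bromine in place, and Br2 appears as bromide.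

How do the three reacting atoms line up at the saddle point? The optimised structure has O1-C7-Br2 at 169° in the transition structure.

How long are the two changing bonds in each picture? The fluorobenzyl bromide has a C7-Br2 distance of 1.98 Å in the path's first minimum. The two bonds show lengths of 2.05 Å for O1-C7 and 2.47 Å for C7-Br2 at the saddle. The ester has O1-C7 of length 1.45 Å at the path's product end.

How much bond character do O1-C7 and C7-Br2 carry at the saddle point? Throughout, GFN2-xTB gave the Wiberg bond orders and the charges. The calculation assigns a bond order of 0.30 for O1-C7 at the transition state and a bond order of 0.49 for C7-Br2.

What of C6-O1, the bond that joins O1 to the carbon of the carboxylate group? The same structure has a bond order of 1.37 for C6-O1.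

Does charge pass between the two reactants, and in which direction? The substrate has given up charge at the saddle point, and the fluorobenzyl bromide has taken up charge at the transition state.

How high is the climb to this structure? Energies here use the setting: gas-phase free energy (low modes treated after Grimme, at 298 K and 1 atm), with barriers counted from the complex of the two partners, where nothing else is named. Both energies and geometries were obtained with OrbMol v2, a neural network potential. This step has a barrier that comes to 14.7 kcal/mol. The path was traced from a single initial conformer. The potential imitates ωB97M-V in def2-TZVPD.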